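The forecaster reasoned from this reaction: `[CH:8](=[CH:6]/c1ccccc1F)/C(=O)N1N=C(c2ccncc2)O[C@H]1c1c[nH]c2ccccc12.[cH:5]1[cH:9]o[cH:7][cH:3]1>>c1nccc(c1)C1=NN(C([C@H:8]2[C@H:6]([C@@H:7]3[CH:3]=[CH:5][C@H:9]2O3)c2c(F)cccc2)=O)[C@H](c2c3ccccc3[nH]c2)O1`. As drawn, the step is a Diels-Alder reaction. The forecaster saw the structures, the changing bonds, the method and the questions, but no number. The forecaster judged the furan a poor partner in this step because it would give up the stabilisation of its ring.

In the substrate the alkene carbons are C8, which carries the carbonyl group, and C6, which carries the fluorophenyl ring. The carbonyl carbon is bonded to a nitrogen of a five-membered ring that bears a pyridine ring and an indole ring. In the furan, C7 and C9 are the ring carbons bonded to oxygen, and C3 and C5 lie between them. Between the two sides, C6-C7 and C8-C9 form. C8-C6, C7-C3 and C5-C9 each drop to a single bond, and C3-C5 rises to a double bond. The product holds a six-membered carbon ring bridged by oxygen.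

The forecaster reasoned that the carbonyl would activate the alkene, since the nitrogen would have its lone pair partly tied up. It also thought that the cis arrangement would twist the aryl ring and the acyl group out of full conjugation and raise the energy of the alkene. The fluorophenyl group on C6 should add a cost to the approach of the furan. The large substrate should offer the furan dispersion contact through its indole and pyridine rings, which should lower the electronic energy relative to the separate molecules. The forecaster inferred its barrier from these effects with no entropy counted.

The forecaster reasoned that electrons would flow from the furan to the acceptor. C6 should then be the electrophilic end and should bond first. The forecaster expected a clearly shorter C6-C7 at the transition state and a longer C8-C9. It argued that the aryl group on C6 would moderate this difference somewhat, yet it judged that the polarisation of the carbonyl would dominate.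

A neural network potential named OrbMol v2 produced energies and structures. The potential approximates ωB97M-V with def2-TZVPD. A small network trained on similar steps at the potential's target DFT level corrected geometries and energies alike. Gas-phase electronic energy is meant, counted from the separated molecules. Wiberg bond orders and charges are those of GFN2-xTB.

For the energy of the step as a whole, the calculation yields an energy of reaction of -9.2 kcal/mol between the isolated, relaxed molecules of both sides. The step carries a 22.1 kcal/mol barrier. The blind guess of 16.0 kcal/mol for the barrier lies 6.1 kcal/mol under the calculated value. The barrier rests on one starting conformer.

Turning to geometry, the two new bonds appear as a C6-C7 distance of 1.56 Å in the path's last minimum and a C8-C9 distance of 1.57 Å at the end of the path. The alkene bond carries a bond order of 1.39 for C8-C6 at the saddle point. The furan ring carries a bond order of 1.28 for C7-C3, a bond order of 1.56 for C3-C5 and a bond order of 1.31 for C5-C9. The new bonds carry a bond order of 0.42 for C6-C7 and a bond order of 0.32 for C8-C9. The optimised structure shows C6-C7 at 2.03 Å at the saddle. The guess of 2.08 Å for C6-C7 is 0.05 Å longer than the calculated value. The partner bond has C8-C9 of length 2.19 Å in the transition state. The forecast of 2.42 Å for C8-C9 is 0.23 Å longer than the calculated value. The carbonyl group on the alkene lies away from the diene (exo), and the other approach is not told here.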